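I start with the drawing: `C[C:8]([CH3:10])=[CH:5][CH-:3][N+:1]#[C:9]c1ccc(Br)cc1>>C[C:8](=[CH2:10])/[CH:5]=[CH:3]\[N:1]=[CH:9]\c1ccc(Br)cc1`. On the left, C9 carries a para-bromophenyl ring and is triple-bonded to the positively charged nitrogen N1. N1 is joined to C3, the carbon with the formal negative charge. C3 is joined to C5, and C5 is double-bonded to C8, which carries two methyl groups. One of those methyl groups is C10, and H10 is the hydrogen on it that has to move. The other methyl group stays as it is. As drawn, from left to right, this step is a [1,6] shift of hydrogen from a methyl group, cis to the dipole on the far carbon of the vinyl group, to the nitrile carbon of a C-vinyl nitrile ylide, giving a 2-azatriene.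

The bookkeeping is short. H10-C10 breaks and H10-C9 forms. C10-C8 rises to a double bond, C8-C5 drops to a single bond, and C5-C3 rises to a double bond. On the right, C10 is a methylene end on C8, and C9 holds the former H10 next to the aryl ring, with a double bond to N1.

That leaves plain questions for a chemist who wants to know how this hydrogen gets across. What is the distance from H10 to each carbon at the transition state? How far has each of the two bonds come there? Does the chain between them keep pace? And what does the whole move cost?

The hydrogen sets out with H10-C10 at 1.11 Å at the reactant end of the path and arrives with H10-C9 at 1.10 Å at the product end of the path. Between those two ends, the optimised structure has H10-C9 at 1.43 Å and H10-C10 at 1.30 Å at the transition state.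

Distances alone say nothing about bond change, so bond orders come next. The charges are IAO charges and the bond orders are of Wiberg's kind, in the IAO basis, at B3LYP-D3(BJ)/def2-SVP. H10-C9 has made 42% of its change in bond order at the transition state, and H10-C10 has made 43% of its change in bond order. At the transition state, H10-C10 and H10-C9 are about equally far along, with a synchronicity of 0.99 at the transition state. The chain shows C10-C8 with a bond order of 1.24 at the transition state, C8-C5 with a bond order of 1.52 and C5-C3 with a bond order of 1.30. This is a central transition state, and the path runs in one stage.

Does the charge on the moving hydrogen change on the way across? The calculation assigns a charge of 0.14 e on H10 at the reactant end of the path and a charge of 0.13 e on H10 at the transition state. And the carbon receiving it? C9 goes with a charge of -0.08 e on C9 at the reactant end of the path and a charge of 0.00 e on C9 at the transition state.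

Now the cost, and where the step ends. Here the level is ωB97M-V/def2-TZVP//B3LYP-D3(BJ)/def2-SVP in the gas phase, energies are told in free energy (harmonic, 1 atm) and a barrier is measured from the reactant at its lowest located minimum, save where something else is named. In the calculation, the hydrogen has to clear a 14.9 kcal/mol barrier above the reactant at its lowest located minimum, in free energy (harmonic, 1 atm) at ωB97M-V/def2-TZVP//B3LYP-D3(BJ)/def2-SVP in the gas phase. The computed path ends with a reaction energy that comes to -25.0 kcal/mol between the reactant and the product, each at its lowest located minimum, in free energy (harmonic, 1 atm) at ωB97M-V/def2-TZVP//B3LYP-D3(BJ)/def2-SVP in the gas phase.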